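How high is the price of bridging a furan ring, capped with two methyl groups, with a carbon-sulfur double bond? The step as drawn is `C[c:2]1o[c:1](C)[cH:5][cH:7]1.C[C:8](C1CC1)=[S:3]>>C[C@:2]12O[C@:1](C)([CH:5]=[CH:7]1)[S:3][C@@:8]2(C)C1CC1`.

As drawn, from left to right, this step is a hetero-Diels-Alder reaction of a diene with a thiocarbonyl compound.

Partner A is `C[c:2]1[cH:7][cH:5][c:1](C)o1`, which bears C1, C2, C5 and C7, and partner B is `C[C:8](=[S:3])C1CC1`, which bears S3 and C8.

Start with the drawing. C1 and C2 are the ring carbons next to oxygen, and each bears a methyl group. C5 and C7 each carry a hydrogen. C8 carries a methyl group and the cyclopropyl group, and it is double-bonded to S3. Two bonds form, C2-C8 and C1-S3, and no atom leaves. C8-S3 drops to a single bond, C2-C7 and C5-C1 drop to single bonds, and C7-C5 rises to a double bond. The oxygen stays in place as a bridge between C1 and C2.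

That leaves three questions. Do the two new bonds form to the same degree at the transition state? Which partner gives up electrons? What does it cost to bend each one into shape?

At the transition state the reacting atoms form a ring of six atoms, and the approach is exo, with the cyclopropyl group as reference. The optimised structure has C2-C8 at 2.10 Å and C1-S3 at 2.40 Å at the transition state. The bond orders are of Wiberg's kind, in the IAO basis and the charges are IAO charges, at B3LYP-D3(BJ)/def2-SVP. For the new bonds, the bond order of C2-C8 at the transition state, 0.47, is larger than that of C1-S3, 0.39. C2-C8 has covered 52% of the way to its product bond order at the transition state, and C1-S3 has covered 45% of the way to its product bond order. On average the two forming bonds stand at 48% of their change in bond order, and this is a central transition state. Among the drawn bonds, the same structure shows a C8-S3 bond order of 1.32 at the transition state and a C7-C5 bond order of 1.59. Along the whole route, the path runs in one stage.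

Now the electrons. Partner A has given up 0.23 e of charge at the transition state, and partner B has taken up 0.23 e of charge at the transition state.

Next comes the climb itself. Energies are given in electronic energy at ωB97M-V/def2-TZVP//B3LYP-D3(BJ)/def2-SVP in the gas phase and a barrier is counted from the separated molecules, unless something else is named. The calculation puts this step at a 13.8 kcal/mol barrier above the separated molecules, in electronic energy at ωB97M-V/def2-TZVP//B3LYP-D3(BJ)/def2-SVP in the gas phase.

What goes into a climb like this one? For the bending of the two partners, the electronic distortion energy of partner B at B3LYP-D3(BJ)/def2-SVP in the gas phase, 15.8 kcal/mol, is smaller than that of partner A, 22.6 kcal/mol. The 22.6 kcal/mol of electronic energy to distort partner A, the 15.8 kcal/mol of electronic energy to distort partner B and the electronic interaction energy of -27.7 kcal/mol between them add up to the barrier of 10.7 kcal/mol in electronic energy above the separated molecules at B3LYP-D3(BJ)/def2-SVP in the gas phase.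

And where does the step end? The product side comes out with a reaction energy of -9.0 kcal/mol between the separate, relaxed molecules of the two sides, in electronic energy at ωB97M-V/def2-TZVP//B3LYP-D3(BJ)/def2-SVP in the gas phase.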